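Let us begin with what the forecaster could see: the two structures, the bonds that change, the level, the medium and the question asked. What it could not see is any number from the calculation, so every length and energy it named was a blind one. We put the step on the board as drawn: `COC(=O)[C:2](=[CH2:7])/[CH:5]=[CH:8]/COC/[CH:9]=[CH:1]/F>>COC(=O)[C:2]1=[CH:5][C@@H:8]2COC[C@@H:9]2[C@@H:1](F)[CH2:7]1`. The step drawn here, read from left to right, is an intramolecular Diels-Alder reaction.

Let us read the board before we touch any energy. The labelled chain is C7, C2, C5, C8, with a methylene end at C7 and the ester group on C2. C8 and C9 are joined by a tether made of a methylene, the ether oxygen and a second methylene. C9 is doubly bonded to C1, and C1 carries the fluorine. Two bonds form, C7-C1 and C8-C9. C2-C5 rises to a double bond. C7-C2 drops to a single bond, C5-C8 drops to a single bond and C1-C9 drops to a single bond. On the product side we see `COC(=O)C1=C[C@@H]2COC[C@@H]2[C@@H](F)C1`: a six-membered carbocycle bearing the ester group and the fluorine, fused to a five-membered ring that holds the oxygen.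

Now we follow the forecaster. The forecaster reasoned that the fluorine would leave the alkene neither strongly electron-poor nor strongly electron-rich. It reasoned that the ester group on the internal carbon C2 would do little to polarize the ends of the diene, which is probably mistaken, since the ester is conjugated with C7-C2 and makes C7 the electrophilic end. From its own premises, the forecaster pictured a cycloaddition between two nearly neutral partners. The forecaster thought the short tether would help by bringing the partners together, and it thought the same tether would charge a price for doing so. The forecaster concluded that these two effects would offset each other in the barrier.

For the geometry, the forecaster reasoned that the tether would hold C8 close to C9. It thought that C9, the carbon free of fluorine, would be the more nucleophilic end of the alkene. The forecaster expected C8-C9 to be the shorter and more advanced bond, and it expected C7-C1, on the fluorinated carbon, to trail. The forecaster concluded that both distances would belong to a transition state midway between reactant and product, a central one.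

Now we turn to the calculation, and the energy scale needs fixing. Energies are given in electronic energy at ωB97M-V/def2-TZVP//B3LYP-D3(BJ)/def2-SVP in the gas phase, unless something else is named, and a barrier is counted from the minimum at the reactant end of the path. For the step from end to end, the calculation has a reaction energy in electronic energy between the minima at the two ends of the path at ωB97M-V/def2-TZVP//B3LYP-D3(BJ)/def2-SVP in the gas phase that comes to -47.1 kcal/mol. The calculated climb to the saddle point comes out as a barrier in electronic energy above the minimum at the reactant end of the path at ωB97M-V/def2-TZVP//B3LYP-D3(BJ)/def2-SVP in the gas phase that comes to 24.8 kcal/mol. The blind forecast of 26.0 kcal/mol for the barrier in electronic energy above the minimum at the reactant end of the path at ωB97M-V/def2-TZVP//B3LYP-D3(BJ)/def2-SVP in the gas phase lies 1.2 kcal/mol over the calculated value and counts as a hit.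

We move to the geometry of that saddle point. Take the bond from the methylene end to the fluorinated carbon. The optimised structure has a C7-C1 distance of 2.18 Å at the transition state. The forecast of 2.45 Å for C7-C1 is 0.27 Å longer than the calculated value. For comparison we write beside it a C7-C1 distance of 1.52 Å at the product end of the path. Now the bond inside the tethered ring. The computed structure shows a C8-C9 distance of 2.33 Å at the transition state. The forecast of 2.15 Å for C8-C9 is 0.18 Å shorter than the calculated value. Beside it we write a C8-C9 distance of 1.55 Å at the product end of the path. C8-C9 at the transition state, 2.33 Å, is longer than C7-C1, 2.18 Å.

What motion carries the molecule over the top? The saddle point has a single imaginary frequency of 502i cm-1. Of the stretching of the two forming bonds in the imaginary mode, C7-C1 makes up 65%.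

How far have the bonds come? For this question, the charges are IAO charges and the bond orders are of Wiberg's kind, in the IAO basis, at B3LYP-D3(BJ)/def2-SVP. The two new bonds appear as C7-C1 with a bond order of 0.37 at the transition state and C8-C9 with a bond order of 0.29. The forecast that C8-C9 would be the shorter and more advanced bond does not hold. Next we read C7-C2 with a bond order of 1.45, C5-C8 with a bond order of 1.53 and C1-C9 with a bond order of 1.49. The middle of the chain has C2-C5 with a bond order of 1.31. The calculation also gives a synchronicity of 0.88 at the transition state. The path has a single stage. The two forming bonds have made 33% of their change in bond order on average at the transition state. The blind forecast that the transition state would be central does not hold: this is an early transition state.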